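Look at the drawing: `c1ccc(-[c:1]2o[cH:4][cH:2][cH:5]2)cc1.FC(F)[CH:8]=[O:7]>>FC(F)[C@H:8]1[C@H:4]2O[C@:1](c3ccccc3)([CH:5]=[CH:2]2)[O:7]1`. What sits on the reacting atoms? C1 carries the phenyl group and is bonded to the oxygen of the five-membered ring. C4 is the other carbon next to that oxygen, and it carries a hydrogen. On the second molecule, C8 is the carbonyl carbon, with O7 double-bonded to it and the difluoromethyl group attached. Which bonds must change? C4-C8 forms and C1-O7 forms, so the two ends of the ring are bridged. C8-O7 drops to a single bond. C2-C5 rises to a double bond. C4-C2 and C5-C1 each drop to a single bond. In the product, C1 carries two oxygens beside its phenyl group. The step drawn here, read from left to right, is a hetero-Diels-Alder reaction of a diene with a heterodienophile.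

What would you expect from these structures alone? The forecaster reasoned that the five-membered ring should pay for giving up its delocalization. It expected the phenyl group on C1 to give up conjugation as well. The forecaster argued that the difluoromethyl group should make the carbonyl a better acceptor toward the ring. It expected a barrier lower than with a simple aldehyde, and it reasoned that the cost to the ring would still be felt. For the whole step, the forecaster judged that the carbonyl double bond would be only partly repaid by the two new single bonds. It reasoned that those new bonds and the two oxygens on C1 should slightly outweigh the losses, with the products ending below the reactants in electronic energy.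

So how high is the climb? The level is ωB97M-V/def2-TZVP//B3LYP-D3(BJ)/def2-SVP in the gas phase, the energies are given in electronic energy and a barrier is counted from the separated molecules, unless something else is named. For this saddle point, the calculation arrives at a barrier that comes to 16.1 kcal/mol above the separated molecules, in electronic energy at ωB97M-V/def2-TZVP//B3LYP-D3(BJ)/def2-SVP in the gas phase. The blind forecast of 21.0 kcal/mol for the barrier in electronic energy above the separated molecules at ωB97M-V/def2-TZVP//B3LYP-D3(BJ)/def2-SVP in the gas phase lies 4.9 kcal/mol over the calculated value.

How far does that number depend on the level? On the geometries optimised at B3LYP-D3(BJ)/def2-SVP, the saddle point's and those of the minima on both sides, the barrier in electronic energy above the separated molecules in the gas phase comes to 14.7 kcal/mol at B3LYP-D3(BJ)/def2-SVP, 16.4 kcal/mol at M06-2X/6-311+G(d,p), 14.7 kcal/mol at M06-2X/6-31G(d), 19.2 kcal/mol at ωB97X-D/def2-TZVP and 16.1 kcal/mol at ωB97M-V/def2-TZVP. Now compare each of the others with the level that produced those geometries. Going from B3LYP-D3(BJ)/def2-SVP to M06-2X/6-31G(d)//B3LYP-D3(BJ)/def2-SVP, in electronic energy in the gas phase, moves the barrier, counted from the separated molecules, by 0.0 kcal/mol: the two values count as about the same. Going from B3LYP-D3(BJ)/def2-SVP to M06-2X/6-311+G(d,p)//B3LYP-D3(BJ)/def2-SVP, in electronic energy in the gas phase, raises the barrier, counted from the separated molecules, by 1.7 kcal/mol. Then, going from B3LYP-D3(BJ)/def2-SVP to ωB97X-D/def2-TZVP//B3LYP-D3(BJ)/def2-SVP, in electronic energy in the gas phase, raises the barrier, counted from the separated molecules, by 4.5 kcal/mol.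

Where does the step lead? The calculation finds a -4.4 kcal/mol reaction energy between the separate, relaxed molecules of the two sides, in electronic energy at ωB97M-V/def2-TZVP//B3LYP-D3(BJ)/def2-SVP in the gas phase. The blind forecast of -9.0 kcal/mol for the reaction energy in electronic energy between the separate, relaxed molecules of the two sides at ωB97M-V/def2-TZVP//B3LYP-D3(BJ)/def2-SVP in the gas phase lies 4.6 kcal/mol under the calculated value. The same step shows a 0.7 kcal/mol reaction energy between the minima at the two ends of the path, in electronic energy at ωB97M-V/def2-TZVP//B3LYP-D3(BJ)/def2-SVP in the gas phase. It also has an 8.4 kcal/mol reaction energy between the minima at the two ends of the path, in electronic energy at B3LYP-D3(BJ)/def2-SVP in the gas phase.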